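In `CC(C)(C)[C:6]1=[CH:3][C:7](C)(C)[S:5][CH:4]=[CH:2]1>>CC(C)(C)/[C:6]([CH:3]=[C:7](C)C)=[CH:2]/[CH:4]=[S:5]`, a tert-butyl group stands on C6, two methyl groups stand on C7, and C3, the ring carbon between them, carries one hydrogen. The step drawn here, read from left to right, is a six-electron ring opening of a 2H-thiopyran, in which the bond from sulfur to the saturated ring carbon breaks, to an open-chain thiocarbonyl compound with a cis middle double bond. The reactant is a six-membered ring of five carbons and one sulfur. Read round the ring, its atoms run C6, C3, C7, S5, C4, C2, and C2 is bonded back to C6. C2 and C4 carry one hydrogen each. The product is an open chain with no ring. S5 is now a terminal atom with C4 as its one neighbour, and C7 has three carbon neighbours, C3 and the two methyl carbons. C6 is the branch point of the chain, bonded to C3, to C2 and to the tert-butyl group. No pair of atoms is newly bonded on the product side. S5-C4 rises to a double bond, C7-C3 rises to a double bond, and C6-C2 rises to a double bond. C3-C6 drops to a single bond, and C2-C4 drops to a single bond. One set of geometries, optimised at B3LYP-D3(BJ)/def2-SVP, serves both levels; reaction energies are differences between the reactant and the product, each at its lowest located minimum; the comparison is of electronic energies in the gas phase. For this step the calculation gives a reaction energy of 11.4 kcal/mol at B3LYP/def2-SVP and of 13.6 kcal/mol at B3LYP-D3(BJ)/def2-SVP: the reaction energy shifts by +2.2 kcal/mol. Among the 290 steps counted for this class, the shift has a median of +2.7 kcal/mol, eight of ten from +1.4 kcal/mol to +4.0 kcal/mol; among those counted, this step lies inside that span. For a further step in this class, the class's rule gives that step's reaction energy at B3LYP-D3(BJ)/def2-SVP as the one at B3LYP/def2-SVP plus 2.7 kcal/mol, with a margin of 1.3 kcal/mol, as far as that span reaches from the median; it is the shift's spread that the margin measures: how near either level comes to the true value is another matter. Applied to this step, the rule turns 11.4 kcal/mol into 14.1 kcal/mol (plus 2.7 kcal/mol); the value computed at B3LYP-D3(BJ)/def2-SVP is 13.6 kcal/mol; the difference, 0.5 kcal/mol, is inside the margin.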